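The bonds to be made and broken are read from the labelled reaction `c1cncc([C:10]([CH:3]=[C:5]=[O:7])=[O:8])c1.C[C:6](C(F)(F)F)=[O:9]>>C[C@:6]1(C(F)(F)F)[O:8][C:10](c2cccnc2)=[CH:3][C:5](=[O:7])[O:9]1`. The step drawn here, read from left to right, is a [4+2] cycloaddition of an alpha-oxoketene with a carbonyl compound to a 1,3-dioxin-4-one. Two bonds form, O8-C6 and C5-O9, and none of the bonds drawn in the reactants breaks outright. One reactant, `[O:7]=[C:5]=[CH:3][C:10](=[O:8])c1cccnc1`, holds the ketene unit: C5 is bound to O7 by one double bond and to C3 by another, and C3 carries one hydrogen. C3 is also bound to C10, a ketone carbon with a double bond to O8. Besides O8 and C3, C10 bears a pyridine ring, joined through a ring carbon beta to the ring nitrogen. The atoms O8, C10, C3 and C5 thus make up an open chain of four atoms with a double bond at each end. The other reactant, `C[C:6](=[O:9])C(F)(F)F`, is a ketone with a double bond between C6 and O9. C6 bears a methyl group and a trifluoromethyl group, and these are its two substituents beside O9. The new bond O8-C6 joins one end of the chain to the ketone carbon, and the new bond C5-O9 joins the other end to the ketone oxygen. In the product, `C[C@@:6]1(C(F)(F)F)[O:9][C:5](=[O:7])[CH:3]=[C:10](c2cccnc2)[O:8]1`, O8-C10 drops to a single bond, C10-C3 rises to a double bond, C3-C5 drops to a single bond and C6-O9 drops to a single bond. O7-C5 is drawn double on both sides of the reaction, and O7 stands outside the new ring. That ring is six-membered and runs through C6, O8, C10, C3, C5 and O9. In it, C6 is a stereocentre with four different substituents: O8, O9, the methyl group and the trifluoromethyl group. C10 keeps the pyridine ring and C3 keeps its hydrogen, while C5 carries O7 and O9. How far a bond has come means the share that it has made of its change in Wiberg bond order between the path's two ends; energies are electronic, at B3LYP-D3(BJ)/def2-SVP, in the gas phase, counted from the complex of the two partners. 5.2 kcal/mol up to the saddle point, -23.5 kcal/mol from end to end of the path. At the saddle point O8-C6 measures 2.05 Å (bond order 0.24) and C5-O9 measures 2.05 Å (bond order 0.23). On the mean the two forming bonds have come 24% of their way at the saddle point; the 91 steps of its class computed alike show a median of 24%, eight of ten between 21% and 31%: this step lies inside that span. Cut in two at their median reaction energy, -23.1 kcal/mol, these steps part so: the more downhill half has its saddle points at a median of 23%, the other half at 27%: in this class the bonds have come less far at the saddle points of the more downhill steps; this step is of the more downhill half. Beside two other classes computed alike, from the most downhill on, each with its median reaction energy and the median of how far the bonds have come at its saddle points: 206 steps of the kind a loss of carbon dioxide from a dioxazolone to an isocyanate (the Lossen type): -46.1 kcal/mol, 45%; this step's own class, 91 steps: -23.1 kcal/mol, 24%; 294 steps of the kind a loss of carbon monoxide from a furan-2,3-dione to an alpha-oxoketene: +19.0 kcal/mol, 68%. On a next step of this step's class allow for 7 points to either side of the class's median: eight of ten or more of its steps lie within that; less far the more downhill that next step is.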